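Which bonds have to be made and broken in `C[C@@H:4]1[C:9](=O)[CH:1]=[C:8]1c1cccc(C(F)(F)F)c1>>C/[CH:4]=[C:8](/c1cccc(C(F)(F)F)c1)[CH:1]=[C:9]=O`? C9-C4 breaks. C9-C1 rises to a double bond, C8-C4 rises to a double bond, and C1-C8 drops to a single bond.

As drawn, from left to right, this step is an electrocyclic ring opening of a cyclobutenone to a vinylketene.

What is the molecule on the left? It is a carbocycle of four ring atoms: a ketone carbon, two alkene carbons and one saturated carbon. A substituted phenyl ring hangs on this small ring.

What is the molecule on the right? It is an isomer of the left-hand molecule, with the same atoms in an open chain. The four-membered ring is gone. The chain ends in a ketene unit, in which C9 is double-bonded to C1 and also to its oxygen.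

What sits at the reacting atoms? C4 carries a methyl group and a hydrogen. C8 carries the aryl ring, a phenyl with a trifluoromethyl group meta to the point of attachment. C1 carries one hydrogen, and C9 carries the oxygen.

What becomes of the stereocentre? C4 is the one stereocentre of the left-hand molecule, drawn with a definite configuration. On the right, C4 is an alkene carbon and that stereocentre is gone. In its place comes a defined alkene geometry: across C8-C4, the drawing puts the methyl group cis to C1 and trans to the aryl ring.

For both reaction energies the reactant side's energy is taken off the product side's: a difference between the reactant and the product, each at its lowest located minimum; geometries, harmonic frequencies and energies are all computed at B3LYP-D3(BJ)/def2-SVP in the gas phase; in this class one molecule becomes another.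

This step has an electronic reaction energy of 0.2 kcal/mol; with zero-point energy it stands at -1.0 kcal/mol: a correction of -1.2 kcal/mol.

The correction is a change in zero-point energy, the energy that every vibration keeps even at absolute zero: as many molecules leave as entered, and what changes is how stiff the vibrations are.

Taking every class together, over 14,077 computed steps in which one molecule becomes another, none larger than 26 non-hydrogen atoms, 0.0 kcal/mol is the median correction, and from -0.9 kcal/mol to +1.8 kcal/mol lie four in five; for a step whose class is not counted, that gives: the electronic reaction energy as it stands, margin 1.8 kcal/mol.

The 919 steps counted for this class have their median correction at -1.0 kcal/mol, and four in five of the corrections lie between -1.3 kcal/mol and -0.6 kcal/mol; this step lies inside that range.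

To estimate the reaction energy with zero-point energy of a further step of this class, take 1.0 kcal/mol off its electronic reaction energy and allow 0.4 kcal/mol, that range's farthest reach from its median; such a margin covers the correction alone and says nothing of how accurate either reaction energy is.

On this step the coarser rule adds nothing: 0.2 kcal/mol against -1.0 kcal/mol computed, 1.2 kcal/mol apart, inside the coarser rule's margin of 1.8 kcal/mol.

With the class's median instead, 0.2 kcal/mol less 1.0 kcal/mol makes -0.8 kcal/mol, 0.2 kcal/mol away from the computed -1.0 kcal/mol, inside the class's margin of 0.4 kcal/mol; the nearer estimate is the class's.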